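How high is the barrier when this amine closes onto the gold-held alkyne? Start from the drawing: `[Au+:1]<-1(<-[C:3](C)#[C:5]1c1c([NH2:2])c(ccc1)-c1cnc2c(c(C(OC)=O)sc2c1)N)<-[P:4](c1ccccc1)(C)C>>[Au:1]([C:5]1c2c([NH2+:2][C:3]=1C)c(ccc2)-c1cc2c(nc1)c(c(s2)C(=O)OC)N)<-[P:4](C)(C)c1ccccc1`. The origin of the structures and energies is a neural network potential named OrbMol v2. In the starting complex Au1 bears dimethylphenylphosphine. Au1 also holds the alkyne side-on through C3 and C5; C3 carries a methyl group, and C5 carries a benzene ring with N2 on the neighbouring ring carbon. The next ring carbon bears a fused pyridine and thiophene unit with an amino group and a methyl ester. In the drawing C3-N2 forms, and Au1-C3 breaks. The step is the closure of a five-membered ring by a neighbouring heteroatom on a gold-bound alkyne. The whole holds a single positive charge, with no counterion.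

The forecaster saw the drawing, the kind of step, the method and a note on the starting form, but no number. The forecaster reasoned that the small, strongly donating phosphine made the cation a moderately strong alkyne activator, with gold slipping toward C5 as the amine attacked C3, the end where the methyl group stabilised positive charge at a slight steric cost. It judged that the aryl ring held N2 near C3, yet the alkyne had to bend substantially before N2 could reach the far carbon's orbital, and the aniline lone pair was partly delocalised and weakened by the electron-poor aryl neighbour. The distant heteroaromatic unit it took for a spectator, apart from some polarisation and crowding near the amine. With nothing around the new ammonium centre to stabilise its charge and no base to remove a proton, it settled on a moderate barrier. It then weighed the strong carbon-nitrogen and gold-vinyl sigma bonds gained for a weak pi hold and a carbon-carbon pi bond against the nitrogen lone pair lost from conjugation, the strain of the new ring and the unaromatised protonated product, and it settled on mild exothermicity. It pictured the saddle point as fairly central to slightly early, with Au1-C3 well stretched as gold slid onto C5.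

Now the calculation. OrbMol v2 was fitted to ωB97M-V/def2-TZVPD; a small network trained at that level on like steps corrected the electronic energies. The electronic energies hold no zero-point energy. Gas-phase electronic energy is meant, counted from the starting minimum. The step has a barrier of 14.0 kcal/mol. The barrier belongs to one starting conformer. For the barrier the forecast came to 15.0 kcal/mol, 1.0 kcal/mol too high. The reverse direction has an activation barrier of 23.1 kcal/mol for the way back. The end lies 9.1 kcal/mol below the start. On end minus start the forecaster gave -5.0 kcal/mol, which is 4.1 kcal/mol too high. In the reactant form Au1-C5 is 2.32 Å, at the transition state 2.11 Å, in the product form 2.07 Å. C5-C3 passes from 1.23 Å in the reactant form to 1.26 Å in the transition structure and to 1.33 Å in the product form. The angle Au1-C5-C3 reads 104° in the transition structure, against 73° in the reactant form and 127° in the product form. At the transition state the angle P4-Au1-C5 is 176°, in the product form 179°. C3-N2 runs from 2.32 Å at the saddle to 1.51 Å in the product form. On C3-N2 at the saddle the forecaster named 2.00 Å, which is 0.32 Å too short. Au1-C3 is 2.29 Å in the reactant form, 2.71 Å in the transition state and 3.06 Å in the product form. For Au1-C3 at the transition state the guess was 2.75 Å, 0.04 Å too long.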